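When people quote the barrier of this ring step, which number do they actually mean?

Let us begin with the drawing, and then take the numbers one at a time: `C[C:5](=O)[C@@:3]1(C)[CH:8]=[CH:2][C:4](Br)=[CH:1]1>>C[C:5](=O)[C@@H:8]1[C:3](C)=[CH:1][C:4](Br)=[CH:2]1`. The ring has five carbons. C3 is its one saturated carbon, and it carries a methyl group and an acetyl group, whose carbonyl carbon is C5. Next to C3 stand C8 and C1, each with one hydrogen. The bromine sits on C4, which is bonded to C1 and C2.

The step drawn here, read from left to right, is a [1,5]-sigmatropic shift of an acyl group around a cyclopentadiene ring.

C5-C8 forms and C5-C3 breaks. C3-C1 rises to a double bond, and so does C2-C4. C8-C2 drops to a single bond, and so does C4-C1.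

Before any number, consider what someone looking at these structures expected. The forecaster reasoned that the carbonyl carbon could interact with the ring while the old bond was partly broken. It expected this to keep the barrier beneath the climb an alkyl group would need. The forecaster judged that the bromine on C4 would be remote from the new bond. It expected a methyl group on a double-bond carbon to stabilise the diene, and it concluded that the product should lie below the reactant.

Now we need a convention for the energies. What follows is electronic energy at ωB97M-V/def2-TZVP on geometries from B3LYP-D3(BJ)/def2-SVP in the gas phase, with each barrier counted from the reactant at its lowest located minimum, wherever nothing else is named.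

For the saddle point of this shift, the calculation gives a barrier of 21.4 kcal/mol at ωB97M-V/def2-TZVP//B3LYP-D3(BJ)/def2-SVP in the gas phase, in electronic energy, above the reactant at its lowest located minimum. On the height of the climb: the blind forecast of 21.0 kcal/mol for the barrier in electronic energy above the reactant at its lowest located minimum at ωB97M-V/def2-TZVP//B3LYP-D3(BJ)/def2-SVP in the gas phase came out 0.4 kcal/mol too low, which counts as a hit.

That is one kind of energy, so let us walk along the others. Zero-point energy comes next, with a barrier of 20.6 kcal/mol at ωB97M-V/def2-TZVP//B3LYP-D3(BJ)/def2-SVP in the gas phase, in electronic energy with zero-point energy, above the reactant at its lowest located minimum. Enthalpy brings a barrier of 20.3 kcal/mol at ωB97M-V/def2-TZVP//B3LYP-D3(BJ)/def2-SVP in the gas phase, in enthalpy, above the reactant at its lowest located minimum.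

The free energy of activation is the difference in Gibbs free energy between the saddle point and the reactant, the quantity that enters the rate constant of a step.

The harmonic treatment gives a barrier of 21.4 kcal/mol at ωB97M-V/def2-TZVP//B3LYP-D3(BJ)/def2-SVP in the gas phase, in free energy (harmonic, 1 atm), above the reactant at its lowest located minimum. The other standard state goes with a barrier of 21.4 kcal/mol at ωB97M-V/def2-TZVP//B3LYP-D3(BJ)/def2-SVP in the gas phase, in free energy (harmonic, 1 M), above the reactant at its lowest located minimum. A separate treatment of the low modes gives a barrier of 20.9 kcal/mol at ωB97M-V/def2-TZVP//B3LYP-D3(BJ)/def2-SVP in the gas phase, in free energy (low modes after Grimme, 1 atm), above the reactant at its lowest located minimum. Its counterpart in the other standard state is a barrier of 20.9 kcal/mol at ωB97M-V/def2-TZVP//B3LYP-D3(BJ)/def2-SVP in the gas phase, in free energy (low modes after Grimme, 1 M), above the reactant at its lowest located minimum.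

Now keep the geometries and change the method. On the geometries optimised at B3LYP-D3(BJ)/def2-SVP, the saddle point's and those of the minima on both sides, the barrier in electronic energy above the reactant at its lowest located minimum in the gas phase comes to 18.7 kcal/mol at B3LYP-D3(BJ)/def2-SVP, 19.0 kcal/mol at B3LYP-D3(BJ)/def2-TZVP, 19.5 kcal/mol at M06-2X/def2-TZVP, 21.1 kcal/mol at ωB97X-D/def2-TZVP and 21.4 kcal/mol at ωB97M-V/def2-TZVP.

Each method can also be set against the one that produced the geometries. Going from B3LYP-D3(BJ)/def2-SVP to B3LYP-D3(BJ)/def2-TZVP//B3LYP-D3(BJ)/def2-SVP, in electronic energy in the gas phase, moves the barrier, counted from the reactant at its lowest located minimum, by 0.3 kcal/mol: the two values count as about the same. Going from B3LYP-D3(BJ)/def2-SVP to M06-2X/def2-TZVP//B3LYP-D3(BJ)/def2-SVP, in electronic energy in the gas phase, moves the barrier, counted from the reactant at its lowest located minimum, by 0.8 kcal/mol: the two values count as about the same. Going from B3LYP-D3(BJ)/def2-SVP to ωB97X-D/def2-TZVP//B3LYP-D3(BJ)/def2-SVP, in electronic energy in the gas phase, raises the barrier, counted from the reactant at its lowest located minimum, by 2.4 kcal/mol.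

The solvent shifts come last. Going from the gas phase to a conductor-like polarizable continuum model of toluene at B3LYP-D3(BJ)/def2-SVP, in electronic energy, moves the barrier, counted from the reactant at its lowest located minimum, by 0.4 kcal/mol: the two values count as about the same; going from the gas phase to the SMD (solvation model based on density) continuum model of toluene at B3LYP-D3(BJ)/def2-SVP, in electronic energy, moves the barrier, counted from the reactant at its lowest located minimum, by 0.2 kcal/mol: the two values count as about the same. Going from the gas phase to a conductor-like polarizable continuum model of acetonitrile at B3LYP-D3(BJ)/def2-SVP, in electronic energy, moves the barrier, counted from the reactant at its lowest located minimum, by 0.8 kcal/mol: the two values count as about the same; going from the gas phase to the SMD (solvation model based on density) continuum model of acetonitrile at B3LYP-D3(BJ)/def2-SVP, in electronic energy, moves the barrier, counted from the reactant at its lowest located minimum, by 0.6 kcal/mol: the two values count as about the same.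

That leaves the question of where the step leads.

The shift has a -2.5 kcal/mol reaction energy at ωB97M-V/def2-TZVP//B3LYP-D3(BJ)/def2-SVP in the gas phase, in electronic energy, between the minima at the two ends of the path.

The geometry optimisation itself yields a -3.0 kcal/mol reaction energy at B3LYP-D3(BJ)/def2-SVP in the gas phase, in electronic energy, between the minima at the two ends of the path.

The blind forecast of -4.0 kcal/mol for the reaction energy in electronic energy between the reactant and the product, each at its lowest located minimum at ωB97M-V/def2-TZVP//B3LYP-D3(BJ)/def2-SVP in the gas phase came out 1.5 kcal/mol too low, which counts as a hit.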